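Take the ring of six reacting atoms in which the bonds change, and read it from this step: `CO[c:7]1[cH:8][cH:2]o[cH:5]1.COC(OC)[CH:4]=[O:1]>>COC(OC)[C@@H:4]1[C@H:5]2O[C@H:2]([CH:8]=[C:7]2OC)[O:1]1`. Walk round it with me: C5, C7, C8, C2, O1, C4, and back to C5. The atoms C5, C7, C8 and C2 belong to `CO[c:7]1[cH:8][cH:2]o[cH:5]1`, whose five-membered ring is closed by an oxygen and carries a methoxy group on C7. The atoms C4 and O1 are the carbonyl of `COC([CH:4]=[O:1])OC`. What happens to them? C5-C4 forms and C2-O1 forms, and those two new bonds give the bridged product `CO[C:7]1=[CH:8][C@@H:2]2[O:1][C@H:4](C(OC)OC)[C@H:5]1O2`. In the same step C7-C8 gains double-bond character, while C5-C7, C8-C2 and C4-O1 each drop to a single bond.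

Now make one change. Swap the dimethoxymethyl group on C4 for a difluoromethyl group, and you have `CO[c:7]1[cH:8][cH:2]o[cH:5]1.FC(F)[CH:4]=[O:1]>>CO[C:7]1=[CH:8][C@H:2]2O[C@@H:5]1[C@@H:4](C(F)F)[O:1]2`. Where does the change sit? Directly on C4, an atom that gains a bond in this step. So ask yourself three things. What does the swap do to the barrier? Does the bond at C4 respond, or the other new bond, C2-O1? And where does the step end?

Start with the energies. The setting, unless another is named: electronic energy, ωB97M-V/def2-TZVP//B3LYP-D3(BJ)/def2-SVP, the gas phase, with a barrier measured from the separated molecules. From the difluoromethyl member to the dimethoxymethyl member the barrier in electronic energy above the separated molecules at ωB97M-V/def2-TZVP//B3LYP-D3(BJ)/def2-SVP in the gas phase goes up by 3.3 kcal/mol, from 11.3 kcal/mol to 14.6 kcal/mol.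

Now look at each transition state in turn. In the dimethoxymethyl member the shape is endo, reckoned from the dimethoxymethyl group; in the difluoromethyl member it is endo, reckoned from the difluoromethyl group. You need one definition before we follow the bonds: by bond order is meant the Wiberg bond order in the IAO basis, by charge the IAO charge, at B3LYP-D3(BJ)/def2-SVP. The group stands on C4. The bond to ask about next is C5-C4, with C2-O1 beside it. How do they stand in the dimethoxymethyl member? C5-C4 is further along than C2-O1 at the transition state of the dimethoxymethyl member. And in the difluoromethyl member? At the transition state of the difluoromethyl member, C2-O1 is less advanced than C5-C4.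

Now lay the two transition states side by side. The two members are about the same in the mean share of their change in bond order that the two forming bonds have made, the charge on C5, the charge on C2, the charge on C4, the charge on O1 and the synchronicity, all at the transition state. Where along the path do they stand? The transition state is central in both members.

And where does the step end, once both bonds are made? The reaction energy in electronic energy between the separate, relaxed molecules of the two sides at ωB97M-V/def2-TZVP//B3LYP-D3(BJ)/def2-SVP in the gas phase for the difluoromethyl member, -9.5 kcal/mol, is lower than that for the dimethoxymethyl member, -8.4 kcal/mol.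

A final comparison is for you to read against the pair of barriers you met at the start, this time from the method behind the geometries. The barrier in electronic energy above the separated molecules at B3LYP-D3(BJ)/def2-SVP in the gas phase for the dimethoxymethyl member, 12.9 kcal/mol, is higher than that for the difluoromethyl member, 8.0 kcal/mol.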